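`C[Si](C)(C)C[C@H:3]1[CH:2]=[CH:8][CH2:5][S@:9](=O)[O:6]1`

You have two bonds to break here, C5-S9 and C3-O6, and you will find both in this reaction: `C[Si](C)(C)C[C@H:3]1[CH:2]=[CH:8][CH2:5][S@:9](=O)[O:6]1>>C[Si](C)(C)C/[CH:3]=[CH:2]/[CH:8]=[CH2:5].O=[S:9]=[O:6]`. The step drawn here, read from left to right, is a retro-hetero-Diels-Alder loss of sulfur dioxide from a sultine to a diene. What do you have on the left? You have a six-membered ring: C3, C2, C8, C5, S9, O6, and back to C3, with a double bond at C8-C2. S9 also carries an oxygen outside the ring, by a double bond. C3 bears one hydrogen and the trimethylsilylmethyl group, C5 is a methylene group, and C2 and C8 bear one hydrogen each. C3 and S9 are both stereocentres as drawn. What stands on the right? You get two separate molecules: an open-chain diene, with the trimethylsilylmethyl group on C3 and a methylene end at C5, and sulfur dioxide, built from S9, O6 and the other oxygen. Which bonds are new on the product side? C2-C3 rises to a double bond, C5-C8 rises to a double bond, and O6-S9 rises to a double bond, while C8-C2 drops to a single bond. Across C2-C3, the trimethylsilylmethyl group and C8 stand trans, and neither C3 nor S9 is a stereocentre any more. Reaction energies are differences between the separate, relaxed molecules of the two sides; the two levels differ in how the energy is computed, not in the structures: the geometries are those of B3LYP-D3(BJ)/def2-SVP; electronic energies in the gas phase are used throughout. The reaction energy of this step is 9.7 kcal/mol at M06-2X/def2-TZVP, 8.3 kcal/mol at ωB97M-V/def2-TZVP: the reaction energy shifts by -1.4 kcal/mol. Among the 326 steps counted for this class, the same change of level shifts the reaction energy by -2.0 kcal/mol in the median, by -2.5 kcal/mol to -1.1 kcal/mol in eight of ten; among those counted, this step lies inside that span. On a further step of the class, the class's rule gives that step's reaction energy at ωB97M-V/def2-TZVP as the one at M06-2X/def2-TZVP less 2.0 kcal/mol, usually to within 0.9 kcal/mol, as far as that span reaches from the median; what the margin covers is the shift's spread among the counted steps, not the error of either level. Worked on this step, 9.7 kcal/mol less 2.0 kcal/mol makes 7.7 kcal/mol, where ωB97M-V/def2-TZVP gives 8.3 kcal/mol; the two values lie 0.6 kcal/mol apart, inside the margin.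

How often such an estimate holds was counted on some computed cases of the class; for further cases it may hold less often.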